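In `CCC[CH:6]=[O+:2][BH3-:7]>>CCC[CH2:6][O:2][BH2:7]`, one bond has to be made, H7-C6, and one broken, B7-H7: the hydrogen H7 moves from boron B7 to carbon C6. The reactant is butanal with a borane unit attached at its carbonyl oxygen. O2 stands between the two reacting centres, joined by a double bond to C6 and by a single bond to B7; as drawn, O2 carries a positive formal charge and B7 a negative one. Besides H7, B7 bears two further hydrogens. C6 bears one hydrogen and a straight propyl chain, whose methylene group stands next to it. In the drawing, H7, B7, O2 and C6 make up a chain of four atoms, with H7 and C6 at its ends. The product is a neutral butoxyborane: C6-O2 drops to a single bond, C6 now bears two hydrogens, the former H7 among them, and the formal charges on O2 and B7 are gone.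

33 reactions that we have computed ourselves make up a card (a summary in numbers, counted over reactions of one class) of this reaction's class: each is, as drawn, a hydride shift from boron to carbon in the Lewis adduct of a borane and a carbonyl compound; without exception they start from the adduct of an aldehyde whose formyl group stands on a saturated carbon or an aromatic ring, or a ketone, and borane or dimethylborane, and have their barrier counted from that adduct, not from the free reactants. Measured from the minimum at the reactant end of the path, every barrier here is an electronic energy at ωB97M-V/def2-TZVP//B3LYP-D3(BJ)/def2-SVP in the gas phase. Eight of ten barriers of the card lie between 10.3 kcal/mol and 14.2 kcal/mol; the median is 13.2 kcal/mol. The card checks itself: one member is left out and estimated by the median of the rest, and so each in turn; the mean miss is 1.3 kcal/mol, and for 82% of the members the estimate comes within two kcal/mol. This reaction's own estimate, made without it, is 13.0 kcal/mol. Computed for this reaction itself, the barrier is 14.1 kcal/mol. This barrier lies at the upper edge of the span in which eight of ten of the card's barriers lie, within 0.1 kcal/mol of that end. Estimate and calculation lie 1.1 kcal/mol apart, the estimate too low; on the mean the card errs by 1.3 kcal/mol, so this miss is about as large. At the saddle point, in eight of ten of the card's reactions H7-C6 measures between 1.92 Å and 2.11 Å; the card's estimate is 1.98 Å, the calculated length 2.04 Å; in eight of ten of the card's reactions B7-H7 measures between 1.24 Å and 1.26 Å; the card's estimate is 1.25 Å, the calculated length 1.25 Å.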